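`O[C@@H]1[CH2:6][C@@H:4]1[CH2:9][OH:2]`

We have a three-membered carbon ring on the board. C4 is one ring atom and carries a hydroxymethyl group, so C9 hangs off the ring and O2 sits on C9. C6 is a plain ring methylene. A hydroxyl group sits on the third ring carbon, next to both C4 and C6, and it keeps that hydroxyl on both sides of the arrow. The reaction as drawn is `O[C@@H]1[CH2:6][C@@H:4]1[CH2:9][OH:2]>>O[C@H]([CH2:6][OH:2])[CH:4]=[CH2:9]`.

On the right we read an open chain with a terminal double bond and two hydroxyl groups. O2-C6 forms, C4-C6 breaks, O2-C9 breaks, and C9-C4 rises to a double bond. So O2 has moved from one end of the three-carbon array to the other.

Here is what a forecaster working from these structures alone expected. The forecaster pictured a shift of the hydroxyl group across that array. It reasoned that a hydroxyl would be a poor leaving group with no acid or base to assist. It expected positive charge at C9 to spread into the ring and onto C6. The forecaster thought that O2-C9 would change before O2-C6, and that O2-C6 would form only once the oxygen had swung across. It concluded that the path would run in two stages through one transition state. The forecaster judged that the transition state would be central. The forecaster reasoned that an unassisted hydroxyl would have to be pried off a saturated carbon. It expected the barrier to reflect that cost.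

Now we walk the path from the reactant end. The level is B3LYP-D3(BJ)/def2-SVP in the gas phase and the energies are given in electronic energy, unless something else is named; a barrier is counted from the minimum at the reactant end of the path. The bond orders are of Wiberg's kind, in the IAO basis. We keep our fingers on C4-C6, O2-C6 and O2-C9 along the way. 26% into the stretch of the path in which the bonds change, the electronic energy at B3LYP-D3(BJ)/def2-SVP in the gas phase stands at 55.2 kcal/mol above the minimum at the reactant end of the path; O2-C6 is 2.34 Å long (bond order 0.08), C4-C6 is 2.12 Å long (0.76), O2-C9 is 1.45 Å long (0.92).

Where does the transition state lie? The transition state comes at 59% of the stretch of the path in which the bonds change. The blind forecast that the transition state would be central holds: the three forming and breaking bonds have made 44% of their change in bond order at the transition state, on average: by that measure (under 40% early, over 60% late) it is central; where it lies on the way, in per cent of the stretch, is another measure.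

How high does that point stand? Its height comes out as a 78.5 kcal/mol barrier in electronic energy above the minimum at the reactant end of the path at ωB97M-V/def2-TZVP//B3LYP-D3(BJ)/def2-SVP in the gas phase. For the path itself we have a 74.5 kcal/mol barrier in electronic energy above the minimum at the reactant end of the path at B3LYP-D3(BJ)/def2-SVP in the gas phase. The blind forecast of 52.0 kcal/mol for the barrier in electronic energy above the minimum at the reactant end of the path at B3LYP-D3(BJ)/def2-SVP in the gas phase lies 22.5 kcal/mol under the calculated value.

We stay with O2-C9 and C4-C6 on the other side of the saddle point. 74% into the stretch of the path in which the bonds change, the electronic energy at B3LYP-D3(BJ)/def2-SVP in the gas phase stands at 64.2 kcal/mol above the minimum at the reactant end of the path; O2-C6 is 1.74 Å long (bond order 0.77), C4-C6 is 2.34 Å long (0.09), O2-C9 is 1.73 Å long (0.43). At 74% of that stretch the path is not yet at its end: the energy there lies 72.6 kcal/mol above the minimum at the product end of the path. The calculation gives a reaction energy in electronic energy between the minima at the two ends of the path at B3LYP-D3(BJ)/def2-SVP in the gas phase that comes to -8.4 kcal/mol.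

Do the bonds change together or one after the other? Along the path C4-C6 changes before O2-C9. C4-C6 is half changed at 52% of the stretch of the path in which the bonds change, and O2-C9 is half changed at 72% of that stretch. Now the two bonds at O2. The blind forecast that O2-C9 would change before O2-C6 along the path has the numbers leaning against it: the bond orders past the saddle point put O2-C6 ahead, though it does not lead by enough on every measure for a firm call. The forecast that the path would run in two stages does not hold: along the path the bonds change in one stage.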